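The two reactants are `C[C:10](C)=[NH:4]`, an imine whose carbon C10 carries two methyl groups and whose nitrogen N4 carries one hydrogen, and `[NH2:5][CH2:7][CH2:3][OH:8]`, a two-carbon chain with an amino group at one end and a hydroxyl group at the other. In that chain C7 bears the amino nitrogen N5, and C3 bears the hydroxyl oxygen O8. Each heteroatom carries a hydrogen that can be handed to N4, and each carbon of the chain can be attached to C10. This is the fork.

Channel 1 reads `C[C:10](C)=[NH:4].O[CH2:3][CH2:7][NH2:5]>>[NH:5]=[CH2:7].C[C:10](C)([NH2:4])[CH2:3]O`. The amino hydrogen H5 goes to the imine nitrogen: H5-N5 breaks and N4-H5 forms. The chain bond C3-C7 breaks, and C10-C3 forms, which places the hydroxymethyl group on the former imine carbon. C7-N5 rises to a double bond and C10-N4 drops to a single bond. The products are `C=N` and `CC(C)(N)CO`.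

Channel 2 reads `N[CH2:7][CH2:3][OH:8].C[C:10](C)=[NH:4]>>[O:8]=[CH2:3].C[C:10](C)([NH2:4])[CH2:7]N`. Here the hydroxyl hydrogen H8 is given up: O8-H8 breaks and N4-H8 forms. C3-C7 breaks again, and the new carbon-carbon bond is C7-C10, which places the aminomethyl group on C10. C3-O8 rises to a double bond, C10-N4 drops to a single bond, and the products are `C=O` and `CC(C)(N)CN`. In either channel the reacting atoms form a ring of six atoms at the transition state.

From the structures alone, the forecaster reasoned that the difference between the channels would lie in the double bond that develops on the heteroatom. It reasoned that a carbonyl double bond should be worth more than an imine double bond, and that this gain should outweigh the tighter binding of the hydroxyl hydrogen. The forecaster argued that the extra driving force of channel 2 should be felt at the transition state as well. It thought that the hydroxyl hydrogen, as the more acidic one, should be handed over more readily, and, mistakenly, that the oxygen lone pairs should support the developing double bond better than the nitrogen lone pair would; nitrogen is in fact the better lone-pair donor. The forecaster judged that the substituent on the migrating carbon would not reverse the ordering. The forecaster expected that channel 2 would have the lower barrier.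

On the convention for the energies: barriers are counted from the separate reactants, each as the data set optimised it on its own; unless something else is named they are given in electronic energy, in the gas phase, at B3LYP-D3/TZVP. The energies are the RGD1 data set's own, at B3LYP-D3/TZVP; the set assigned each saddle point to its reaction with a trained classifier and reports no path followed from any of them at a DFT level; bond orders and charges are ours, at B3LYP-D3(BJ)/def2-SVP on the data set's geometries. As to which barrier stands where, the blind forecast that channel 2 would have the lower barrier holds: the barrier in electronic energy at B3LYP-D3/TZVP in the gas phase (above the separate reactants, each as the data set optimised it on its own) on channel 1, 65.3 kcal/mol, is higher than that on channel 2, 58.0 kcal/mol. On the size of the gap, the blind forecast of 6.0 kcal/mol for the gap by which channel 2 would lie below the other, both barriers taken in electronic energy at B3LYP-D3/TZVP in the gas phase (above the separate reactants, each as the data set optimised it on its own), came out 1.3 kcal/mol too small, which counts as a hit. In the calculation, the barrier in electronic energy at B3LYP-D3/TZVP in the gas phase (above the separate reactants, each as the data set optimised it on its own) of channel 2 lies 7.3 kcal/mol below that of channel 1. No winner is named among these channels: the data set holds further channels from this reactant that are not told here.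

The reaction energies come next: the reaction energy in electronic energy at B3LYP-D3/TZVP in the gas phase (between the molecules of the two sides, each as the data set optimised it on its own) on channel 1, 6.8 kcal/mol, is higher than that on channel 2, 2.2 kcal/mol.

What remains is the picture at each saddle point, and for this the bond orders are of Wiberg's kind, in the IAO basis, at B3LYP-D3(BJ)/def2-SVP on the data set's geometries. The transition state is late in both channels. For the hydrogen of channel 1, H5-N5 has made 80% of its change in bond order at the transition state of channel 1, and N4-H5 has made 77% of its change in bond order. The new carbon-carbon bond of that channel stands apart: C10-C3 has made 29% of its change in bond order, and C3-C7 is further along than C10-C3 at the transition state of channel 1. For the hydrogen of channel 2, O8-H8 has made 85% of its change in bond order at the transition state of channel 2, and N4-H8 has made 82% of its change in bond order. For its carbon-carbon bond, C7-C10 has made 29% of its change in bond order. Set against the breaking chain bond, at the transition state of channel 2, O8-H8 is further along than C3-C7, and at the transition state of channel 2, N4-H8 is further along than C3-C7. Side by side, the two channels are about the same in the mean share of their change in bond order that the four forming and breaking bonds have made, the share of its change in bond order that C3-C7 has made and the synchronicity, all at the transition state.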